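The forecaster reasoned from `[CH3:3][OH:5].C[C:2](CC(F)(F)F)=[O:8]>>[CH2:3]=[O:5].C[C@@H:2](CC(F)(F)F)[OH:8]` that no catalyst or metal would assist, and that the whole electron reorganisation would have to occur within one neutral cyclic array. Let us write down what we are looking at. As drawn, from left to right, this step is an uncatalysed transfer of two hydrogens from an alcohol to a carbonyl group. Partner A is `[CH3:3][OH:5]`, which bears C3, H5, O5 and H3, and partner B is `C[C:2](=[O:8])CC(F)(F)F`, which bears C2 and O8. In partner A, H3 stands on C3 and H5 stands on O5. In partner B, C2 is double-bonded to O8 and carries a methyl group and a methylene end, and that methylene end bears the trifluoromethyl group. Reading the drawing, H3-C3 and O5-H5 break while H3-C2 and H5-O8 form. C3-O5 rises to a double bond, and C2-O8 drops to a single bond.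

Back at the board with the forecaster, we follow its estimate of the cost. It reasoned that a double transfer of this kind should be intrinsically costly. The forecaster argued that the strong H3-C3 bond would have to break with little prior polarisation. It thought that H3 would also have to pass between two carbons held some way apart. The forecaster reasoned that the trifluoromethyl group would make C2 more electrophilic and would ease the climb somewhat. It judged that the methyl group on C2 would work weakly the other way. The forecaster expected these costs to set the barrier. It assumed that the two sides of the step would lie close in energy, so the transition state should sit near the middle of the path. The forecaster pictured H5 close to equidistant between O5 and O8. It expected H3 to stay somewhat farther from C2 than in a normal carbon-hydrogen bond.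

Now to the calculation, one side at a time. Take the carbon side. The optimised transition state has H3-C2 at 1.35 Å at the transition state. The forecast of 1.40 Å for H3-C2 was 0.05 Å too long, which counts as a hit. Beside that bond we set the one that H3 gives up, and here the calculation has H3-C3 at 1.11 Å at the reactant end of the path and H3-C3 at 1.33 Å at the transition state.

We cross to the oxygen side. Here the transition state has H5-O8 at 1.17 Å. The forecast of 1.20 Å for H5-O8 was 0.03 Å too long, which counts as a hit. The bond that H5 gives up runs from O5-H5 at 0.97 Å at the reactant end of the path to O5-H5 at 1.21 Å at the transition state. For scale, the finished bonds come out as H3-C2 at 1.11 Å at the product end of the path and H5-O8 at 0.97 Å.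

Lengths alone leave us short of a full account, so we bring in a second measure. Bond orders are Wiberg bond orders in the IAO basis and charges are IAO charges, at B3LYP-D3(BJ)/def2-SVP. The bond order of H3-C2 at the transition state, 0.45, and that of H5-O8, 0.46, are about the same, and the bond order of O5-H5 at the transition state, 0.41, is smaller than that of H3-C3, 0.48. For the two carbon-oxygen bonds, the calculation carries a bond order of 1.35 for C3-O5 at the transition state and a bond order of 1.28 for C2-O8.

Let us put those orders on a common scale. On the side of partner B, H3-C2 has covered 49% of the way to its product bond order, and H5-O8 has covered 53% of the way to its product bond order. On the side of partner A, H3-C3 has covered 50% of the way to its product bond order, and O5-H5 has covered 52% of the way to its product bond order. The four forming and breaking bonds have made 51% of their change in bond order on average. The blind forecast that the transition state would be central holds: the saddle point is central. At the transition state, H3-C2, H5-O8, H3-C3 and O5-H5 are about equally far along, and along the path the bonds change in one stage. Charge crosses between the molecules as well: partner A has given up 0.20 e of charge at the transition state, and partner B has taken up 0.20 e of charge at the transition state.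

That leaves the cost, and we fix our terms before any energy goes on the board. The level is ωB97M-V/def2-TZVP//B3LYP-D3(BJ)/def2-SVP in the gas phase and the energies are given in electronic energy, unless something else is named; a barrier is counted from the separated molecules. We pull the transition state apart into its two partners and ask what each distortion costs. The electronic distortion energy of partner B at B3LYP-D3(BJ)/def2-SVP in the gas phase, 17.7 kcal/mol, is smaller than that of partner A, 49.7 kcal/mol. The 49.7 kcal/mol of electronic energy to distort partner A, the 17.7 kcal/mol of electronic energy to distort partner B and the electronic interaction energy of -44.8 kcal/mol between them add up to the barrier of 22.6 kcal/mol in electronic energy above the separated molecules at B3LYP-D3(BJ)/def2-SVP in the gas phase. Our final figure for the climb is a barrier in electronic energy above the separated molecules at ωB97M-V/def2-TZVP//B3LYP-D3(BJ)/def2-SVP in the gas phase that comes to 32.1 kcal/mol. The blind forecast of 39.0 kcal/mol for the barrier in electronic energy above the separated molecules at ωB97M-V/def2-TZVP//B3LYP-D3(BJ)/def2-SVP in the gas phase was 6.9 kcal/mol too high.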